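`C[C:9](=[O:2])[C:5](C(F)(F)F)=[C:8]=[O:6].[CH:1]#[CH:3]>>C[c:9]1[o:2][cH:1][cH:3][c:8](=[O:6])[c:5]1C(F)(F)F`

`C[C:9](=[O:2])[C:5](C(F)F)=[C:8]=[O:6].[CH:1]#[CH:3]>>C[c:9]1[o:2][cH:1][cH:3][c:8](=[O:6])[c:5]1C(F)F`

The pair shown is made of two reactions of a single class: from left to right as drawn, a [4+2] cycloaddition of an alpha-oxoketene with an alkyne to a 4H-pyran-4-one each time.

The single change between the two reactions is one group: the trifluoromethyl member carries a trifluoromethyl group on C5, and the difluoromethyl member carries a difluoromethyl group there, with a hydrogen in place of one fluorine. On the left-hand side of each reaction stand two molecules, the alpha-oxoketene and the alkyne, whose carbons are C1 and C3. In the alpha-oxoketene, C9 holds the ketone oxygen O2, and C5 is joined to C9 and to the ketene carbon C8, which holds O6. On the right-hand side stands one molecule, the product, with a six-membered ring. That ring runs from O2 through C1, C3, C8, C5 and C9 back to O2. Two new bonds form in each reaction: O2-C1 and C8-C3. O2-C9 drops to a single bond. C5-C8 drops to a single bond. C9-C5 rises to a double bond. C1-C3, a triple bond on the left-hand side, is a double bond on the right-hand side. The changed group stands on C5 on each side: on an atom whose bonds change, and next to C8, which carries the new bond C8-C3.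

One definition serves both members: right-hand side less left-hand side, taken between the separate, relaxed molecules of the two sides; a difference of 1.0 kcal/mol or less is too close to call; above that, the lower reaction energy is the more negative or less positive one; structures are not part of the comparison: reactants and products are those optimised at B3LYP-D3(BJ)/def2-SVP for both levels; the four reaction energies are electronic energies, computed for the gas phase.

At M06-2X/def2-TZVP the trifluoromethyl member shows a reaction energy of -57.3 kcal/mol, the difluoromethyl member one of -60.7 kcal/mol: the difluoromethyl member is lower in reaction energy by 3.4 kcal/mol.

For the reaction energy at ωB97M-V/def2-TZVP the calculation returns -56.4 kcal/mol for the trifluoromethyl member and -60.2 kcal/mol for the difluoromethyl member; the difference comes to 3.8 kcal/mol, and the lower value belongs to the difluoromethyl member.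

The difluoromethyl member's reaction energy less the trifluoromethyl member's equals the energy of an exchange on paper, in which the difluoromethyl member's reaction runs forwards and the trifluoromethyl member's backwards.

The step from M06-2X/def2-TZVP to ωB97M-V/def2-TZVP changes the reaction energy of the trifluoromethyl member by +0.9 kcal/mol and that of the difluoromethyl member by +0.5 kcal/mol; that takes the difference from -3.4 kcal/mol to -3.8 kcal/mol: a change of 0.4 kcal/mol.

Within the class (333 counted pairs from 229 reactions), one reaction energy shifts by 0.5 kcal/mol and a pair's difference by 0.3 kcal/mol (median sizes); in eight pairs out of ten the difference changes by 0.6 kcal/mol at most; of 214 pairs with a lower member at M06-2X/def2-TZVP, that member is still the lower at ωB97M-V/def2-TZVP in 202, the other one in none, and the call is too close in 12; this pair is part of that count.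

Looking ahead to the next pair of this class, carry the difference at M06-2X/def2-TZVP over unchanged; eight times out of ten the difference at ωB97M-V/def2-TZVP lies within 0.6 kcal/mol of that; of the 214 ranked pairs the ranking survives in 202; single reaction energies are shifted more, but less than twice as much: 0.5 kcal/mol against 0.3 kcal/mol in the median; what is measured is the change of level, not the error of either level.

This pair's own difference changes by 0.4 kcal/mol between the two settings, within the rule's 0.6 kcal/mol; at M06-2X/def2-TZVP as at ωB97M-V/def2-TZVP, the lower reaction energy belongs to the difluoromethyl member.

How often such an estimate holds was counted on some computed cases of the class; for further cases it may hold less often.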